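I start with the drawing. The reactant is `CC(C)(C1CCC1)[C:7]1([Cl:4])[N:6]=[N:1]1`. It holds a ring of three atoms, one carbon and two nitrogens. In the labels the ring carbon is C7 and the nitrogens are N1 and N6, with a double bond drawn between N6 and N1. C7 carries the chlorine Cl4. Its fourth neighbour is a quaternary carbon, and that carbon bears two methyl groups and a cyclobutyl ring. So the reacting carbon has a halogen on it and an all-carbon group next to it.

I write the step out in full: `CC(C)(C1CCC1)[C:7]1([Cl:4])[N:6]=[N:1]1>>CC(C)(C1CCC1)[C:7][Cl:4].[N:6]#[N:1]`. As drawn, from left to right, this step is a loss of dinitrogen from a diazirine to a carbene.

Now the bookkeeping. Two bonds break, C7-N6 and C7-N1. Both run from C7 into the ring, and both end on nitrogen. No new bond is drawn between any two atoms. On the right I see `CC(C)([C:7][Cl:4])C1CCC1` and `[N:6]#[N:1]`. C7 there keeps Cl4 and the quaternary carbon as its only neighbours. I hold on to that count: four neighbours on the left, two on the right. N6 and N1 leave as one molecule, drawn with a triple bond. The methyl groups and the cyclobutyl ring stand unchanged on both sides.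

That settles the drawing. The rest cannot be read off it, so I turn to the calculation, and I fix its terms now. Unless something else is named, an energy here is an electronic energy at B3LYP-D3(BJ)/def2-SVP in the gas phase and a barrier is counted from the minimum at the reactant end of the path. Beside that, bond orders are Wiberg bond orders in the IAO basis.

I want a height, a place and a degree of change. My eye goes to C7-N6 and C7-N1. Once 4% of the stretch of the path in which the bonds change lies behind, the electronic energy at B3LYP-D3(BJ)/def2-SVP in the gas phase has come to 17.7 kcal/mol above the minimum at the reactant end of the path; C7-N6 measures 1.52 Å (bond order 0.93), C7-N1 measures 1.67 Å (0.86).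

How high is the top of the path? The climb comes out as a barrier of 35.6 kcal/mol at B3LYP-D3(BJ)/def2-SVP in the gas phase, in electronic energy, above the minimum at the reactant end of the path. Beside it stands a barrier of 35.9 kcal/mol at ωB97M-V/def2-TZVP//B3LYP-D3(BJ)/def2-SVP in the gas phase, in electronic energy, above the minimum at the reactant end of the path.

Where does the transition state lie? The transition state comes at 32% of the stretch of the path in which the bonds change.

How far have the two breaking bonds come there? Early or late is judged here by the bond orders: on average the two breaking bonds have come 42% of their way at the transition state (early under 40%, late over 60%), which makes it central; the place on the way, in per cent of the stretch, is a second measure.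

I note the shape of the path and move on. The path runs in one stage.

I return to C7-N6 and C7-N1, the two bonds I am following through the stretch. Once 97% of the stretch of the path in which the bonds change lies behind, the electronic energy at B3LYP-D3(BJ)/def2-SVP in the gas phase has come to 19.2 kcal/mol above the minimum at the reactant end of the path; C7-N6 measures 2.52 Å (bond order 0.07), C7-N1 measures 2.75 Å (0.05).

The path goes on beyond the point at 97% of that stretch: the energy there is still 5.6 kcal/mol above the minimum at the product end of the path. The step as a whole carries a 13.6 kcal/mol reaction energy at B3LYP-D3(BJ)/def2-SVP in the gas phase, in electronic energy, between the minima at the two ends of the path.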